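`O=[C:9]1[O:5][C@@H:1]2[CH:10]=[CH:2][C@@:11]1(F)[CH:6]=[CH:4]2>>O=[C:9]=[O:5].F[c:11]1[cH:2][cH:10][cH:1][cH:4][cH:6]1`

`CC(C)(C)[C:4]1=[CH:6][C@:11]2(F)[C:9](=O)[O:5][C@H:1]1[CH:10]=[CH:2]2>>O=[C:9]=[O:5].CC(C)(C)[c:4]1[cH:1][cH:10][cH:2][c:11](F)[cH:6]1`

The pair shown is made of two reactions of a single class: from left to right as drawn, a retro-Diels-Alder loss of carbon dioxide from the bicyclic adduct of a 2-pyrone and an alkyne each time.

One change between the two structures: the hydrogen on C4 in the hydrogen member is a tert-butyl group in the tert-butyl member. Left-hand side, in both members: one bicyclic molecule. Its bridgeheads are C1, carrying hydrogen, and C11, carrying fluorine. Three bridges join them: O5-C9, with a carbonyl oxygen on C9, and the two carbon pairs C2-C10 and C6-C4, each drawn as a double bond. Right-hand side, in both members: two molecules. One is carbon dioxide, made of C9, O5 and the carbonyl oxygen. The other is a benzene ring of C1, C4, C6, C11, C2 and C10, with the fluorine on C11. Gone from the left-hand side: C11-C9 and C1-O5, which both break. O5-C9 rises to a double bond. C11-C2, C11-C6, C10-C1 and C1-C4 gain double-bond character as ring bonds. The double bonds drawn at C2-C10 and C6-C4 become ring bonds of the benzene ring. The tert-butyl group stands on C4 on both sides of its reaction: on an atom of the ring bonds C1-C4 and C6-C4, next to C1, whose bond to O5 breaks, and with C6 between it and C11, whose bond to C9 breaks.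

Either member's reaction energy is a difference between the separate, relaxed molecules of the two sides: right-hand side less left-hand side; the reaction energies compared are electronic ones, from the single level B3LYP-D3(BJ)/def2-SVP; which member has the lower, that is the more negative, reaction energy is said only for differences above 1.0 kcal/mol; the four numbers rest on the structures optimised in the gas phase.

The reaction energies in the gas phase are -53.5 kcal/mol (the hydrogen member) and -48.9 kcal/mol (the tert-butyl member): a difference of 4.6 kcal/mol, and the hydrogen member lies lower.

Taken in a conductor-like polarizable continuum model of acetonitrile, the reaction energy is -49.8 kcal/mol in the hydrogen member's case and -45.2 kcal/mol in the tert-butyl member's; the hydrogen member's reaction energy is the lower of the two, by 4.6 kcal/mol.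

The difference, the tert-butyl member's reaction energy less the hydrogen member's, is itself a reaction energy: that of a formal exchange, the tert-butyl member's reaction run forwards and the hydrogen member's run backwards.

The shifts from the gas phase to the conductor-like model of acetonitrile are +3.7 kcal/mol (the hydrogen member) and +3.7 kcal/mol (the tert-butyl member): the difference stays at +4.6 kcal/mol, the same to the tenth.

The count for this class covers 326 pairs built from 245 reactions: this change of medium shifts a reaction energy by 3.1 kcal/mol and the difference within a pair by 0.3 kcal/mol, median sizes; in eight pairs out of ten the difference changes by at most 0.5 kcal/mol; a lower member can be named in the gas phase in 247 pairs: in the conductor-like model of acetonitrile the same member is lower in 234, the other in none, and the call is too close in 13; this pair was itself counted.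

For a pair of the class that was not counted, the difference in the gas phase is kept as the estimate in the conductor-like model of acetonitrile, with 0.5 kcal/mol either way covering eight cases out of ten; the lower member stays the lower in 234 of 247 pairs that can be ranked; for a single reaction energy the median shift is 3.1 kcal/mol, two times the difference's 0.3 kcal/mol or more; agreement between the two settings is counted; the accuracy of the continuum model is a separate matter.

The rule holds exactly here: the difference is the same to the tenth at both settings; and the hydrogen member keeps the lower reaction energy from the gas phase to the conductor-like model of acetonitrile.

How often such an estimate holds was counted on some computed cases of the class; for further cases it may hold less often.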